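What does this step do to the ring, atom by atom?

Let us take it slowly, beginning with what stands at the reacting atoms in the drawing: `C[C@H:7]1[CH:1]=[C:9](C=O)[CH2:4][S:8]1(=O)=O>>C/[CH:7]=[CH:1]\[C:9](C=O)=[CH2:4].O=[S:8]=O`. C7 carries a methyl group and one hydrogen, and it is a stereocentre as drawn. C1 carries one hydrogen, C9 carries an aldehyde group, and C4 is a methylene carbon. S8 carries two doubly bonded oxygens.

As drawn, from left to right, this step is a cheletropic loss of sulfur dioxide from a 3-sulfolene to a diene.

The left side holds one molecule, a ring of five atoms in which S8 is joined to C7 and to C4, with a double bond between C1 and C9. The right side holds two molecules: sulfur dioxide, made of S8 and its two oxygens, and an open-chain diene whose four diene carbons run C7, C1, C9, C4. C7-S8 breaks, and C4-S8 breaks. No new bond joins atoms that were apart on the left. C7-C1 rises to a double bond, C9-C4 rises to a double bond, and C1-C9 drops to a single bond. In the diene, C7 is no longer a stereocentre, and the methyl group and C9 are drawn cis across the double bond between C7 and C1. C4 is now a terminal methylene carbon, and the aldehyde group stands on the inner carbon C9.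

Reaction energies are differences between the separate, relaxed molecules of the two sides; both levels are run on one set of geometries, from B3LYP-D3(BJ)/def2-SVP; electronic energies in the gas phase are used throughout.

This step's reaction energy is 5.5 kcal/mol at B3LYP/def2-SVP and 12.6 kcal/mol at B3LYP-D3(BJ)/def2-SVP; that is a shift of +7.1 kcal/mol.

Among the 493 steps counted for this class, the median shift is +7.6 kcal/mol, with eight of ten between +6.3 kcal/mol and +10.1 kcal/mol; this step is among those counted and lies inside that span.

For a further step of this class, the class's rule gives that step's reaction energy at B3LYP-D3(BJ)/def2-SVP as the one at B3LYP/def2-SVP plus 7.6 kcal/mol, with a margin of 2.5 kcal/mol, as far as that span reaches from the median; what the margin covers is the shift's spread among the counted steps, not the error of either level.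

This step by the rule: 5.5 kcal/mol plus 7.6 kcal/mol comes to 13.1 kcal/mol; the calculation at B3LYP-D3(BJ)/def2-SVP has 12.6 kcal/mol, 0.5 kcal/mol away, inside the margin. For steps of this kind the more reliable ωB97M-V/def2-TZVP puts the reaction energy about 9 kcal/mol higher than B3LYP-D3(BJ)/def2-SVP does, which would make it about +22 kcal/mol for this step.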